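`O=[C:1]([N:7]=[N+:4]=[N-:5])[CH:6]1CCC1>>[N:5]#[N:4].O=[C:1]=[N:7][CH:6]1CCC1`

`O=[C:1]([N:7]=[N+:4]=[N-:5])[CH:6]1CC1>>[N:5]#[N:4].O=[C:1]=[N:7][CH:6]1CC1`

Read from left to right, both reactions drawn here are of one class: each is a Curtius rearrangement.

The single change between the two structures is the ring: four carbons in the cyclobutyl member, three in the cyclopropyl member. The rest of the drawing is shared. Each molecule is an acyl azide: carbonyl carbon C1 carries the oxygen, the azide chain N7, N4, N5, and the ring through its carbon C6. In both reactions the C6-N7 bond forms, while C6-C1 and N7-N4 break. C1-N7 rises to a double bond, and N4-N5 to a triple bond. The changed ring has C6 as one of its members, and C6 is an atom where one bond forms and another breaks. The other ring carbons take part in no drawn bond change. N4 and N5 leave as dinitrogen, a product of both reactions. The second product is an isocyanate with the ring now on N7: cyclobutyl isocyanate from the cyclobutyl member, cyclopropyl isocyanate from the cyclopropyl member.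

Two barriers that lie 1.0 kcal/mol or less apart count as too close to call; the zero of both barriers is the reactant at its lowest located minimum; each structure is the one optimised at B3LYP-D3(BJ)/def2-SVP, whatever the level of its energy; the numbers compared are electronic energies in the gas phase.

The barriers at B3LYP-D3(BJ)/def2-SVP are 34.4 kcal/mol for the cyclobutyl member and 41.6 kcal/mol for the cyclopropyl member: the two lie 7.2 kcal/mol apart, and the cyclobutyl member has the lower barrier.

The cyclobutyl member's barrier stands at 26.6 kcal/mol and the cyclopropyl member's at 32.8 kcal/mol at ωB97M-V/def2-TZVP; between the two lies a gap of 6.2 kcal/mol, the cyclobutyl member being the lower.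

Set against B3LYP-D3(BJ)/def2-SVP, ωB97M-V/def2-TZVP moves the cyclobutyl member's barrier by -7.8 kcal/mol and the cyclopropyl member's by -8.8 kcal/mol; with its sign, as the cyclopropyl member's barrier less the cyclobutyl member's, the gap reads +7.2 kcal/mol and then +6.2 kcal/mol: a move of 1.0 kcal/mol.

Taking the counted pairs of the class together, 238 pairs of 183 reactions, by size, the median move is 8.3 kcal/mol for a barrier and 0.2 kcal/mol for a gap, and eight gaps of ten move by 0.9 kcal/mol or less; of the 100 pairs whose gap is called at B3LYP-D3(BJ)/def2-SVP, the order at ωB97M-V/def2-TZVP is the same in 73, the reverse in none and too close to call in 27; this pair is among those counted.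

Should a further pair of this class come up, the gap at ωB97M-V/def2-TZVP is usually found within 0.9 kcal/mol of the gap at B3LYP-D3(BJ)/def2-SVP; a single barrier is another matter: its median move, 8.3 kcal/mol, is at least twice the gap's, 0.2 kcal/mol; what is counted is what the change of level does to a pair's gap, not the error of either level.

The gap of this pair moves by 1.0 kcal/mol, which lies beyond the 0.9 kcal/mol that covers eight cases of ten; the cyclobutyl member has the lower barrier at B3LYP-D3(BJ)/def2-SVP and at ωB97M-V/def2-TZVP alike: the order holds.

How often such an estimate holds was counted on some computed cases of the class; for further cases it may hold less often.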